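Start with the structures, and look at what sits on each reacting atom: `N#Cc1ccc([C:9]#[N+:3][CH-:5][C:7](C(F)(F)F)=[CH2:2])cc1>>N#Cc1ccc([C:9]2=[N:3][CH:5]=[C:7](C(F)(F)F)[CH2:2]2)cc1`. On the left, C9 carries a benzene ring with a cyano group on it. C9 is triply bonded to N3, which bears a formal positive charge. N3 is bonded to C5, a carbon with one hydrogen and a formal negative charge. C5 is bonded to C7, and C7 holds the trifluoromethyl group and a double bond to the methylene end, C2. What has to happen to reach the right-hand side? C9-C2 forms, and that closes a five-membered ring of C9, N3, C5, C7 and C2. C7-C2 drops to a single bond, C5-C7 rises to a double bond, and C9-N3 is drawn double in the product. The step drawn here, read from left to right, is a 1,5-electrocyclisation of a C-vinyl nitrile ylide.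

The saddle point and the minima on both sides were optimised at B3LYP-D3(BJ)/def2-SVP. Every other level you meet here is a single point on those geometries. What follows is electronic energy at B3LYP-D3(BJ)/def2-SVP in the gas phase, with each barrier counted from the reactant at its lowest located minimum, wherever nothing else is named. So what do you want to know? How much does the barrier differ from level to level, and in which direction? And what of the reaction energy?

Start with the shifts. For the first of the other two levels, going from B3LYP-D3(BJ)/def2-SVP to PBE0-D3(BJ)/def2-TZVP//B3LYP-D3(BJ)/def2-SVP, in electronic energy in the gas phase, lowers the barrier, counted from the reactant at its lowest located minimum, by 2.7 kcal/mol. For the second, going from B3LYP-D3(BJ)/def2-SVP to ωB97X-D/def2-TZVP//B3LYP-D3(BJ)/def2-SVP, in electronic energy in the gas phase, lowers the barrier, counted from the reactant at its lowest located minimum, by 2.7 kcal/mol. And the barriers themselves, how high are they? With the saddle point and the minima on both sides kept as optimised at B3LYP-D3(BJ)/def2-SVP, the barrier in electronic energy above the reactant at its lowest located minimum in the gas phase comes to 13.3 kcal/mol at B3LYP-D3(BJ)/def2-SVP, 10.6 kcal/mol at PBE0-D3(BJ)/def2-TZVP and 10.6 kcal/mol at ωB97X-D/def2-TZVP.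

Now turn to the other end of the path, the product `N#Cc1ccc(C2=NC=C(C(F)(F)F)C2)cc1`. How much energy separates it from the reactant? For this step the calculation finds a -43.3 kcal/mol reaction energy at B3LYP-D3(BJ)/def2-SVP in the gas phase, in electronic energy, between the reactant and the product, each at its lowest located minimum. Next comes a -50.5 kcal/mol reaction energy at PBE0-D3(BJ)/def2-TZVP//B3LYP-D3(BJ)/def2-SVP in the gas phase, in electronic energy, between the reactant and the product, each at its lowest located minimum. The third figure for you to note is a -52.1 kcal/mol reaction energy at ωB97X-D/def2-TZVP//B3LYP-D3(BJ)/def2-SVP in the gas phase, in electronic energy, between the reactant and the product, each at its lowest located minimum.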